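`C[C:7]1(C)[CH:2]=[CH:4][C:8](c2cccc(Cl)c2)=[CH:5][S:1]1`

Two methyl groups stand on C7 and a meta-chlorophenyl group on C8 in the step as drawn, `C[C:7]1(C)[CH:2]=[CH:4][C:8](c2cccc(Cl)c2)=[CH:5][S:1]1>>C[C:7](C)=[CH:2]/[CH:4]=[C:8](/c1cccc(Cl)c1)[CH:5]=[S:1]`. C5 carries one hydrogen, and S1 carries none.

The step drawn here, read from left to right, is a six-electron ring opening of a 2H-thiopyran, in which the bond from sulfur to the saturated ring carbon breaks, to an open-chain thiocarbonyl compound with a cis middle double bond.

What is the molecule on the left? The reactant `C[C:7]1(C)[CH:2]=[CH:4][C:8](c2cccc(Cl)c2)=[CH:5][S:1]1` is a six-membered ring holding one sulfur atom and five carbon atoms. Going round from sulfur, the ring atoms are S1, C5, C8, C4, C2 and C7, and C7 closes the ring back onto S1. The two ring double bonds as drawn are C8-C5 and C2-C4, with the single bond C4-C8 between them.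

What is the molecule on the right? The product `C[C:7](C)=[CH:2]/[CH:4]=[C:8](\[CH:5]=[S:1])c1cccc(Cl)c1` has no sulfur-containing ring. The same six atoms now form an open stretch with S1 at one end and C7 at the other. S1 is bonded to one atom there, and C7 to three.

Which bonds are gone, and which are new? S1-C7 breaks, and the ring is lost with it. No two atoms that are apart on the left are joined on the right. S1-C5 rises to a double bond. C4-C8 rises to a double bond. C7-C2 rises to a double bond. C2-C4 drops to a single bond, and C8-C5 drops to a single bond.

Geometries, harmonic frequencies and energies are all computed at B3LYP-D3(BJ)/def2-SVP in the gas phase; the two reaction energies told here are taken between the reactant and the product, each at its lowest located minimum, as the product side's energy less the reactant side's; the class is one in which one molecule becomes another; free energies are for ideal gases at 298.15 K, each species at 1 atm.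

In electronic energy the reaction energy is 13.4 kcal/mol, in free energy 10.2 kcal/mol: this step's correction comes to -3.2 kcal/mol.

The correction splits into -0.1 kcal/mol from zero-point energy and thermal enthalpy and -3.1 kcal/mol from the entropy term.

Over all 14,077 computed steps in which one molecule becomes another, whatever their class, none larger than 26 non-hydrogen atoms, around a median of 0.0 kcal/mol, four in five of the corrections lie from -1.7 kcal/mol to +2.8 kcal/mol; for any such step of a class not counted here the electronic reaction energy stands as the estimate; margin 2.8 kcal/mol.

Counting this class alone, 290 steps give a median correction of -2.8 kcal/mol, four in five between -3.5 kcal/mol and -2.0 kcal/mol; this step lies inside that range.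

With the class known, take 2.8 kcal/mol off a further step's electronic reaction energy to get the one in free energy, with a margin of 0.8 kcal/mol, that range's farthest reach from its median; it is the correction's spread that the margin measures: how accurate the reaction energy is at this level is another matter.

This step by the coarser rule: 13.4 kcal/mol unchanged, against 10.2 kcal/mol from the calculation, a gap of 3.2 kcal/mol, outside that rule's margin of 2.8 kcal/mol.

By the class's rule the estimate is 13.4 kcal/mol less 2.8 kcal/mol, or 10.6 kcal/mol: a gap of 0.4 kcal/mol to the computed 10.2 kcal/mol, inside that rule's margin of 0.8 kcal/mol; of the two the class's rule lands nearer.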